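`Fc1ccc([C@@H:8]2[CH2:4][CH:2]=[N:9]2)cc1>>Fc1ccc(/[CH:8]=[N:9]/[CH:2]=[CH2:4])cc1`

`c1coc([C@@H:8]2[N:9]=[CH:2][CH2:4]2)n1>>c1coc(/[CH:8]=[N:9]/[CH:2]=[CH2:4])n1`

Read from left to right, both reactions drawn here are of one class: each is a four-electron ring opening of a 1-azetine.

A single group separates the two structures: the 4-fluorophenyl member carries a 4-fluorophenyl group on C8, and the oxazol-2-yl member carries an oxazol-2-yl group on that same atom. The 4-fluorophenyl group is a benzene ring with fluorine para to the point of attachment. The oxazol-2-yl group is a five-membered ring holding one oxygen and one nitrogen, joined to C8 through the carbon that lies between them. Apart from this group, the two reactants are alike. Each is a four-membered ring of C8, C4, C2 and N9, with a double bond between C2 and N9. C4 is a methylene carbon, and C8 is a stereocentre bearing one hydrogen. In both reactions C4-C8 breaks and the ring opens, while no new bond forms between atoms. In the same step, C2-N9 drops to a single bond, C4-C2 rises to a double bond and N9-C8 rises to a double bond. The changed group stands directly on C8, one end of the bond that breaks. Each product is an open chain running from the terminal methylene carbon C4 through C2 and N9 to C8, which keeps its group.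

Every barrier below is computed at B3LYP-D3(BJ)/def2-SVP in the gas phase; at 1.0 kcal/mol or less a gap counts as too close to call; for either member a barrier is the height above the reactant at its lowest located minimum; the geometries come from B3LYP-D3(BJ)/def2-SVP for both kinds of energy, the harmonic frequencies from the same level; 298.15 K and 1 atm, ideal gas, are the conditions of the free energies.

The 4-fluorophenyl member comes to a barrier of 25.5 kcal/mol in electronic energy, the oxazol-2-yl member to one of 28.2 kcal/mol; between the two lies a gap of 2.7 kcal/mol, the 4-fluorophenyl member being the lower.

In free energy, the 4-fluorophenyl member has a barrier of 24.5 kcal/mol and the oxazol-2-yl member one of 26.9 kcal/mol; between the two lies a gap of 2.4 kcal/mol, the 4-fluorophenyl member being the lower.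

From electronic energy to free energy the 4-fluorophenyl member's barrier moves by -1.0 kcal/mol and the oxazol-2-yl member's by -1.3 kcal/mol; with its sign, as the oxazol-2-yl member's barrier less the 4-fluorophenyl member's, the gap reads +2.7 kcal/mol and then +2.4 kcal/mol: a move of 0.3 kcal/mol.

For the 399 pairs counted in this class, which 336 reactions make up, a single barrier moves by a median of 1.6 kcal/mol, the gap of a pair by a median of 0.3 kcal/mol, signs left aside; eight of ten gaps stay within 0.7 kcal/mol; among the 266 pairs with a called gap in electronic energy the order is the same in free energy for 251, the other way round for none and too close to call for 15; this pair is one of those counted.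

With a further pair of the class in view, the estimate of the gap in free energy is the gap in electronic energy, to within 0.7 kcal/mol in eight cases of ten; a barrier by itself moves by 1.6 kcal/mol in the median, at least twice as far as a gap (0.3 kcal/mol); how true the harmonic treatment is lies outside these numbers.

The gap of this pair moves by 0.3 kcal/mol, which lies within the 0.7 kcal/mol that covers eight cases of ten; the 4-fluorophenyl member has the lower barrier in electronic energy and in free energy alike: the order holds.

How often such an estimate holds was counted on some computed cases of the class; for further cases it may hold less often.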